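Student: How far along its path does the saddle point of this step lie, and does the step go with its class?

Tutor: Let us go through the drawing slowly, beginning with the groups on and next to the reacting atoms: `Brc1ccc([C:6]2=[CH:7][CH:4]=[CH:3]C[CH2:1]2)cc1>>Brc1ccc([C:6]2=[CH:1]C[CH2:3][CH:4]=[CH:7]2)cc1`. On C6 sits a para-bromophenyl group, and C6 carries no hydrogen. Bonded to C6 is C1, a methylene carbon, and one of its two hydrogens is the named H1. C7 and C4 each carry one hydrogen and no other group, and C3 in the reactant likewise carries one hydrogen. C1 and C3 are both bonded to one further ring carbon, a methylene that has no label because none of its bonds changes. The bromine stands para to the bond between the aryl ring and C6, so it sits on the aryl ring, three bonds along from the carbon that holds C6.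

The step drawn here, read from left to right, is a [1,5]-sigmatropic hydrogen shift.

Now the molecules themselves. Each is a six-membered carbon ring with two double bonds and an aryl group, and the two are isomers. In the reactant the double bonds are C6-C7 and C4-C3, joined by the single bond C7-C4, so the aryl group stands on an end carbon of the diene. In the product the double bonds are C1-C6 and C7-C4, joined by the single bond C6-C7, so the aryl group stands on an inner carbon of the diene.

What has to happen can be read straight from that comparison. H1 moves from C1 to C3, the two ends of the five-carbon chain C1, C6, C7, C4, C3. H1-C1 breaks and H1-C3 forms: one bond to hydrogen is lost and one new bond to hydrogen appears. Along the chain, C1-C6 rises to a double bond and C6-C7 drops to a single bond. C7-C4 rises to a double bond and C4-C3 drops to a single bond. C1 thereby goes from a methylene carbon to a ring carbon with one hydrogen, and C3 goes from a ring carbon with one hydrogen to a methylene carbon. The para-bromophenyl group stays on C6 from start to end.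

A bond's progress is the share made of its change in Wiberg bond order from end to end of the path; the energies, electronic, in the gas phase, at B3LYP-D3(BJ)/def2-SVP, count from the minimum at the reactant end of the path. The step has a barrier of 44.6 kcal/mol and a reaction energy of +1.9 kcal/mol. The saddle point has H1-C3 at 1.51 Å (bond order 0.44) and H1-C1 at 1.53 Å (bond order 0.43). At the saddle point the two forming and breaking bonds have come 50% of their way on the mean; its class, 508 steps computed alike, has a median of 49%, with eight of ten from 47% to 51%: this step lies at the upper edge of that span, within a point of its end. Of these steps the half with a reaction energy of -3.4 kcal/mol or under has its saddle points at a median of 49%, the other half at 50%: within a point of each other: in this class the two halves do not part; this step is of the half with the higher reaction energies. Over 87 classes computed alike the classes' saddle points lie at a median of 27% in the most downhill third of the classes, by their median reaction energies (-107.9 kcal/mol to -31.5 kcal/mol), of 39% in the middle third and of 51% in the third at the uphill end (-9.5 kcal/mol to +39.7 kcal/mol); this step's class, at -3.4 kcal/mol, stands in the last third; for related steps textbooks know this direction, the more downhill the earlier the saddle point, as the Hammond postulate. A next step of this step's class has 2 points to allow for around the class's median: eight of ten or more of its steps keep within that.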